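Note to self, the step to keep in mind: `COc1c(C)c(O[C@@H]2O[C@@H](C)[C@H](O)[C@@H](O)[C@H]2[OH:6])c(C)c(C(C)C)c1C(=O)SC.CN(C)c1cc[n+:9]([C:2](C)=O)cc1.CC(C)C(=O)[O-:7]>>COc1c(C)c(O[C@@H]2O[C@@H](C)[C@H](O)[C@@H](O)[C@H]2[O:6][C:2](C)=O)c(C)c(C(C)C)c1C(=O)SC.CC(C)C(=O)[OH:7].CN(C)c1cc[n:9]cc1`

The forecaster's first thought was that the reactants would form a tightly bound ion pair in the gas phase. It reasoned that the isobutyrate should sit against the positively charged ring and that this contact would strongly stabilise the reactants. The transition state was expected to separate the charges partly, at a cost in energy. Against that, the forecaster judged the acetyl dimethylaminopyridinium a very strong electrophile, tempered only partly by its amino group. It thought the pyridine a good leaving group and the carboxylate a strong base in the gas phase. The hydroxyl group at O6 was expected to be somewhat less nucleophilic near the acetal oxygens. The neighbouring hydroxyl groups might help organise the partners, the forecaster reasoned. The forecaster concluded that these points should balance at one figure for the barrier.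

For the proton, the forecaster reasoned that an alkoxide on its own would be a stronger base than a carboxylate, and that this would hold H6 back on O6. It argued that O6 should become far more acidic on bonding to the cationic acetyl carbon C2. H6 was expected to lie near the middle between O6 and O7 and to lean toward O7. The forecaster inferred one length each for O6-H6 and H6-O7 from that picture.

Back to the drawing. In the reactants O6 carries H6 on the six-membered sugar ring, and C2 is bonded to N9, the ring nitrogen with the formal positive charge. O7 bears the formal negative charge of the isobutyrate. In the products O6 is bonded to C2 and O7 to the former H6, and C2 and N9 are no longer bonded. The other two hydroxyl groups of the sugar and the thioester on the benzene ring look the same on both sides.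

In kind, the step is an acyl transfer from an acyl pyridinium ion to an alcohol, with a carboxylate taking the proton. Behind both energies and geometries stands OrbMol v2, which is a neural network potential. The potential mimics ωB97M-V/def2-TZVPD. The electronic energies were corrected by a small network trained on like steps at the potential's target DFT level. Barriers are counted from the starting minimum, in gas-phase electronic energy; at the reactant end the molecules lie together as a single complex.

Here the climb comes out as a 14.5 kcal/mol barrier. The blind guess of 13.0 kcal/mol for the barrier came out 1.5 kcal/mol too low. The step also has a reaction energy that comes to -17.8 kcal/mol, from start to end of the path, the products lying together as one complex. The barrier counts from one arrangement and conformer of the partners, and a lower one may exist.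

Geometry now, beginning around the acetyl carbon. The transition state has an O6-C2 separation of 1.89 Å in the transition state and a C2-N9 distance of 1.54 Å at the saddle. The two neighbouring pictures give C2-N9 at 1.46 Å at the start of the path and an O6-C2 distance of 1.33 Å in the path's last minimum. The Wiberg bond orders were taken from GFN2-xTB. The saddle point carries O6-C2 with a bond order of 0.36 in the transition state and C2-N9 with a bond order of 0.80.

Then the proton, taken from the sugar side. The reactant shows an O6-H6 separation of 0.99 Å at the reactant end. The saddle point shows O6-H6 of length 1.25 Å. The guess of 1.28 Å for O6-H6 turned out 0.03 Å too long. The same picture carries O6-H6 with a bond order of 0.34.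

On the isobutyrate side, the product shows H6-O7 at 1.02 Å at the path's end. The saddle point has H6-O7 with a bond order of 0.49 in the transition structure, and the calculation puts the atoms at an H6-O7 distance of 1.17 Å at the saddle point. The forecast of 1.16 Å for H6-O7 came out 0.01 Å too short. Zero-point energy is not part of the electronic energies, and a hydrogen moves in this step. Not drawn is a hydrogen bond at the end, from the former H6 to N9. A hydrogen bond that is not drawn joins a hydroxyl hydrogen that stays on its atom to a carbonyl oxygen (one bond from C2) at the end. The drawing leaves out a hydrogen bond from another hydroxyl hydrogen that stays on its atom to an oxygen (two bonds from O7), present at all three points. The path ends with the pyridine off the carbon, and a shallow adduct in between cannot be ruled out at the reference level.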